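`C[N:4]([CH:6]=O)[CH2:8]C`

I start with the ring of four reacting atoms, C6, H8, C8 and N4, at the saddle point of `C[N:4]([CH:6]=O)[CH2:8]C>>C/[N:4]=[CH:8]/C.O=[CH2:6]`. Now I read the left side. N4 carries a methyl group, the carbonyl carbon C6 and the carbon C8. C8 carries a methyl group and H8. On the right stand two molecules, an imine and formaldehyde. H8 has to pass from C8 to C6. So C6-H8 forms and C8-H8 breaks. N4-C6 breaks in the same step, and C8-N4 rises to a double bond. That is the whole change, and I commit to it.

The saddle point and the minima on both sides were optimised at B3LYP-D3(BJ)/def2-SVP. Every other level here is a single point on those structures. So I have three questions. How high is the barrier at each level? What is the reaction energy at each? How far does each level stand from the geometry's own level?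

I begin at home. What follows is electronic energy at B3LYP-D3(BJ)/def2-SVP in the gas phase wherever nothing else is named, with each barrier counted from the minimum at the reactant end of the path. For this four-atom saddle point the calculation finds a barrier in electronic energy above the minimum at the reactant end of the path at B3LYP-D3(BJ)/def2-SVP in the gas phase that comes to 86.3 kcal/mol. The two products lie at the other end of the path, and for them I have a reaction energy of 37.9 kcal/mol in electronic energy between the minima at the two ends of the path at B3LYP-D3(BJ)/def2-SVP in the gas phase.

Next I leave the dispersion term out. The step has a barrier in electronic energy above the minimum at the reactant end of the path at B3LYP/def2-SVP//B3LYP-D3(BJ)/def2-SVP in the gas phase that comes to 86.4 kcal/mol. The other end of the path comes with a reaction energy of 36.5 kcal/mol in electronic energy between the minima at the two ends of the path at B3LYP/def2-SVP//B3LYP-D3(BJ)/def2-SVP in the gas phase. I want the dispersion term on its own now. At B3LYP-D3(BJ)/def2-SVP, in electronic energy, the D3(BJ) dispersion term moves the barrier, counted from the minimum at the reactant end of the path, by 0.1 kcal/mol, which counts as about the same.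

I move on to another functional and another basis set. Here I read a barrier in electronic energy above the minimum at the reactant end of the path at M06-2X/def2-TZVP//B3LYP-D3(BJ)/def2-SVP in the gas phase that comes to 87.6 kcal/mol. For the products I note a reaction energy of 37.5 kcal/mol in electronic energy between the minima at the two ends of the path at M06-2X/def2-TZVP//B3LYP-D3(BJ)/def2-SVP in the gas phase. I check the shift straight away. Set against B3LYP-D3(BJ)/def2-SVP, M06-2X/def2-TZVP//B3LYP-D3(BJ)/def2-SVP raises the barrier, counted from the minimum at the reactant end of the path, by 1.3 kcal/mol, both in electronic energy in the gas phase.

One last single point on those geometries remains. This one yields a barrier in electronic energy above the minimum at the reactant end of the path at ωB97M-V/def2-TZVP//B3LYP-D3(BJ)/def2-SVP in the gas phase that comes to 86.5 kcal/mol. The products stand at a reaction energy of 36.3 kcal/mol in electronic energy between the minima at the two ends of the path at ωB97M-V/def2-TZVP//B3LYP-D3(BJ)/def2-SVP in the gas phase. I close with its shift. Set against B3LYP-D3(BJ)/def2-SVP, ωB97M-V/def2-TZVP//B3LYP-D3(BJ)/def2-SVP moves the barrier, counted from the minimum at the reactant end of the path, by 0.2 kcal/mol, which counts as about the same, both in electronic energy in the gas phase.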